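Start with what the forecaster could see. It had the two drawn structures, the list of bonds that change, and the method that the calculation was going to use. It had no energy, no length, no bond order. You are in the same position for the next few minutes, so look at the reactant, `N/[CH:6]=[C:2](\O)[C:5](=[O:4])[CH2:7]N`, and at the product, `N[CH:6]([C:2](O)=[C:5]=[O:4])[CH2:7]N`.

What can you read off directly? C7 is a methylene carbon that carries an amino group, and in the reactant it sits on the carbonyl carbon C5. In the product it sits on C6. So C7-C5 breaks and C7-C6 forms, and C2 lies between the two ends of the migration. No hydrogen changes place. The hydroxyl group stays on C2 and the other amino group stays on C6. In the drawings C5-C2 rises to a double bond and C2-C6 drops to a single bond, which leaves C5 doubly bonded on both sides.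

How did the forecaster get from there to its guesses? The forecaster reasoned that an alkyl group shifting across three carbons has no good one-step route. It expected a poorly bonded saddle point, with C7 kept at long distances from both of its partners. The forecaster thought that the amino group on C7 could take up positive charge as the old bond stretches, and it thought that this ionic share would soften the cost. It reasoned that the nitrogen on C6 should help loosen the old bond as well. The barrier should still be a demanding one, in the forecaster's view. The forecaster judged the product to be less stable than the conjugated reactant, so it expected a saddle point that sits late on the path. For the lengths, it expected the breaking bond to be already long and the forming bond to be slightly longer still.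

Now the calculation, and geometry comes before energy. Where does C7 start? The optimised reactant has C7-C5 at 1.53 Å at the reactant end of the path. At the saddle point the same contact appears as C7-C5 at 2.14 Å at the transition state. On that distance, the forecast of 2.15 Å for C7-C5 came out 0.01 Å too long, which counts as a hit. And the new contact? The optimised saddle point has C7-C6 at 2.18 Å. The forecast of 2.20 Å for C7-C6 came out 0.02 Å too long, which counts as a hit.

Lengths tell you where the atoms are; for how much bonding is left you need another quantity, and a definition: by bond order is meant the Wiberg bond order in the IAO basis, by charge the IAO charge, at B3LYP-D3(BJ)/def2-SVP. The migrating carbon keeps a C7-C5 bond order of 0.35 at the transition state and has a C7-C6 bond order of 0.36. In terms of progress, C7-C5 has made 64% of its change in bond order, while C7-C6 has made 37% of its change in bond order. Put the two on one scale and on average the two forming and breaking bonds stand at 50% of their change in bond order. As to where the saddle point lies on the path, the blind forecast that the transition state would be late does not hold: the saddle point is central.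

What about the backbone that C7 passes over? There the calculation shows a C5-C2 bond order of 1.48 at the transition state and a C2-C6 bond order of 1.10.

That leaves the height of the saddle point. A convention is needed for this: what follows is electronic energy at ωB97M-V/def2-TZVP on geometries from B3LYP-D3(BJ)/def2-SVP in the gas phase wherever nothing else is named, with each barrier counted from the minimum at the reactant end of the path. The climb out of the reactant minimum comes out as a barrier of 82.5 kcal/mol in electronic energy above the minimum at the reactant end of the path at ωB97M-V/def2-TZVP//B3LYP-D3(BJ)/def2-SVP in the gas phase. Against that number, the blind forecast of 50.0 kcal/mol for the barrier in electronic energy above the minimum at the reactant end of the path at ωB97M-V/def2-TZVP//B3LYP-D3(BJ)/def2-SVP in the gas phase came out 32.5 kcal/mol too low.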